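`c12cc(OC)ccc1[nH]c(c2)C(N1CC(=O)N(Cc2ccccc2)[C@H](C1)[CH2:6][N:5]1[CH2:8][CH2:7][CH:2]([O:1]C)[CH2:4][CH2:3]1)=O`

An indole with a methoxy group on its benzene ring is joined, through a carbonyl group on the pyrrole carbon beside the indole nitrogen, to the amide nitrogen of a piperazinone ring. The lactam nitrogen of that ring carries a benzyl group, and the ring carbon beside it carries a methylene group, C6, which leads to N5 of a piperidine ring. `c12cc(OC)ccc1[nH]c(c2)C(N1CC(=O)N(Cc2ccccc2)[C@H](C1)[CH2:6][N:5]1[CH2:8][CH2:7][CH:2]([O:1]C)[CH2:4][CH2:3]1)=O` The moving part is the piperidine itself: the chain C8-C7-C2-C4-C3-N5 runs around the ring, and N5 bonds back to C8. The methoxy group enters through O1 on C2, the ring carbon opposite N5. What happens here is a piperidine ring leaving its chair. O1 on C2 is equatorial and C6 on N5 is axial in the starting chair. Behind both energies and geometries stands OrbMol v2 (a neural network potential).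

The forecast began from the saturated amine ring, which the forecaster took as a slightly softer relative of cyclohexane, with only a lone pair on one face of the nitrogen and carbon-nitrogen torsions costing a little less than carbon-carbon ones. The forecaster then judged the starting chair not to be the best one, as the heavy substituent at C6 suffered gauche contacts with the axial hydrogens across the ring at C7 and C4. Leaving the chair was thought to relieve those contacts, as a twist form let C6 swing outward, and both the crest and the product were therefore placed nearer the start than in the parent ring. The methoxy oxygen O1 was held to be remote, able to take an isoclinal position at little cost and with a small polar effect on the nitrogen lone pair. The large side chain was allowed to keep its folded contacts with the benzyl group, neither helping nor hindering much. The forecaster therefore committed to a barrier slightly below the parent value and a twist form lying above the start by a reduced margin.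

The ring begins as a chair and ends as a boat-like form. The scale is gas-phase electronic energy, from the starting minimum. The path crosses a saddle point 9.3 kcal/mol above the start. The barrier comes from one starting conformer. The end lies 4.3 kcal/mol above the start. The path starts from this chair, which need not be the lower one. The boat-like form holds a return barrier of 5.0 kcal/mol. The inverted chair lies beyond this step and was not calculated. Along the whole path N5 keeps its bonds to C3, C8 and C6. The sum of the three bond angles at N5 goes from about 340° in the chair to 335° at the top and to about 340° in the boat-like form. The total pucker of the ring reads 0.56 Å at the top, against 0.55 Å in the chair and 0.74 Å in the boat-like form. The potential imitates ωB97M-V in def2-TZVPD. The verdicts on the forecast follow. For the barrier the guess came to 9.0 kcal/mol, 0.3 kcal/mol too low. For end minus start the forecast was 3.5 kcal/mol, 0.8 kcal/mol too low.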